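`CC(C)[C@H:3](C)/[CH:4]=[CH:6]\[CH:8]=[CH2:7]`

Two bonds to hydrogen carry this step: H3-C3 breaks and H3-C7 forms. In the reactant `CC(C)[C@H:3](C)/[CH:4]=[CH:6]\[CH:8]=[CH2:7]`, H3 is attached to C3, a carbon that also bears a methyl group, an isopropyl group and the chain that runs through C4, C6 and C8 to the methylene end C7. In the product `CC(C)/[C:3](C)=[CH:4]/[CH:6]=[CH:8]\[CH3:7]`, H3 is part of a methyl group at C7. The chain between the two termini is redrawn in the same step. C3-C4 rises to a double bond, and C6-C8 rises to a double bond. C4-C6 drops to a single bond, and C8-C7 drops to a single bond. One molecule goes in and one comes out, and the stereocentre drawn at C3 is gone in the product.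

How high is the saddle point of this hydrogen shift? And how does the answer depend on the kind of energy quoted and on the point from which the climb is counted? A convention is needed at the outset: the level is ωB97M-V/def2-TZVP//B3LYP-D3(BJ)/def2-SVP in the gas phase and the energies are given in electronic energy, unless something else is named; a barrier is counted from the reactant at its lowest located minimum.

Under that convention the calculation gives a barrier of 39.9 kcal/mol in electronic energy above the reactant at its lowest located minimum at ωB97M-V/def2-TZVP//B3LYP-D3(BJ)/def2-SVP in the gas phase. The other kinds of energy are reached one correction at a time. As the opening correction, going from electronic energy to electronic energy with zero-point energy at B3LYP-D3(BJ)/def2-SVP in the gas phase lowers the barrier, counted from the reactant at its lowest located minimum, by 3.1 kcal/mol. The computed result is then a barrier of 36.8 kcal/mol in electronic energy with zero-point energy above the reactant at its lowest located minimum at ωB97M-V/def2-TZVP//B3LYP-D3(BJ)/def2-SVP in the gas phase. With the thermal terms included, the saddle point stands at a barrier of 36.1 kcal/mol in enthalpy above the reactant at its lowest located minimum at ωB97M-V/def2-TZVP//B3LYP-D3(BJ)/def2-SVP in the gas phase. The harmonic treatment of the entropy yields a barrier of 38.1 kcal/mol in free energy (harmonic, 1 atm) above the reactant at its lowest located minimum at ωB97M-V/def2-TZVP//B3LYP-D3(BJ)/def2-SVP in the gas phase.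

Soft vibrations can be handled in another way. In the treatment after Grimme, the entropy of each vibration is placed between that of a harmonic oscillator and that of a free rotor, closer to the rotor the softer the vibration is, while zero-point energy and enthalpy remain harmonic. For this step, going from electronic energy to free energy (low modes after Grimme, 1 atm) at B3LYP-D3(BJ)/def2-SVP in the gas phase lowers the barrier, counted from the reactant at its lowest located minimum, by 2.3 kcal/mol.

The starting point of the count is a separate matter. The path that descends from the saddle point on the reactant side ends in a minimum of its own, and from there the same saddle point has a barrier of 36.8 kcal/mol in electronic energy above the minimum at the reactant end of the path at ωB97M-V/def2-TZVP//B3LYP-D3(BJ)/def2-SVP in the gas phase.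

There remains the standard state, and the corresponding value for this hydrogen shift is a barrier of 37.6 kcal/mol in free energy (low modes after Grimme, 1 M) above the reactant at its lowest located minimum at ωB97M-V/def2-TZVP//B3LYP-D3(BJ)/def2-SVP in the gas phase.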